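`C(/C)=[CH:1]\[C:5](=[O:4])[N:3]([CH2:2]c1ccc(cc1)OC)[c:6]1cc(OC)c(c(OC)c1)OC`

The part that moves is the C5-N3 bond of this amide: `C(/C)=[CH:1]\[C:5](=[O:4])[N:3]([CH2:2]c1ccc(cc1)OC)[c:6]1cc(OC)c(c(OC)c1)OC`. The motion is a turn about the bond from carbon to nitrogen of an N-aryl amide. Nitrogen N3 carries the trimethoxyphenyl ring through C6 and the methoxybenzyl group through C2, while C5 carries O4 and the propenyl group through C1. Behind the energies and geometries stands OrbMol v2 (a neural network potential).

The forecaster read the C5-N3 axis as a partial double bond, though a weakened one, and placed the barrier below that of a simple dialkyl amide. The nitrogen lone pair was shared with the electron-rich aryl ring on C6, if only in part given that ring's twist, the carbonyl was also conjugated with the alkene at C1, and the groups crowded around nitrogen added to the effect. The forecaster judged the arrangement at the outset to be the poorer one, with the twisted ring's electron cloud beside the oxygen lone pairs of O4, and took the finish, with C2 beside O4 and the ring turned face-on next to the alkenyl group, to be the lower minimum. The methoxy groups were considered too distant to matter much, beyond enriching the ring and adding to the repulsion at the outset. As the higher minimum, the outset was thought to face the shorter climb. At the top the forecaster pictured the lone pair leaving the carbonyl, the nitrogen pyramidalising and the axis stretching toward a true single bond.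

Gas-phase electronic energy is meant, measured from the first minimum. The computation returns a barrier of 7.3 kcal/mol. The path was followed from a single starting conformer. The end lies 4.7 kcal/mol below the start, and the profile also holds a barrier of 12.0 kcal/mol for the way back. C5-N3 moves from 1.38 Å through 1.44 Å at the top to 1.38 Å. The total of the bond angles around N3 goes from 356° at the outset to about 340° at the top and to 356° at the finish. The dihedral angle O4-C5-N3-C2 is about 155° at the outset, 70° at the top and about 0° at the finish, and the torsion angle O4-C5-N3-C6 is about 0° at the outset, -60° at the top and about -155° at the finish. C6 and C2 trade places: C6 is on the side of O4 at the outset, C2 at the finish. At the top C6 and C2 straddle the carbonyl plane and lean toward O4. Only one of the two paths over the top was computed. C5-O4 passes from 1.22 Å at the outset to 1.21 Å at the top and to 1.22 Å at the finish, and C5-C1 is 1.50 Å at the outset, 1.48 Å at the top and 1.49 Å at the finish. The group joined through C1-C5 turns as well. The potential mimics ωB97M-V/def2-TZVPD.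

The guess for the barrier, 12.5 kcal/mol, ended up 5.2 kcal/mol too high. The forecast of -2.5 kcal/mol for the end minus the start proved 2.2 kcal/mol too high. For the axis at the transition state the guess, 1.44 Å, equals what was computed.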